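I start with the drawing: `CS/[CH:4]=[CH:9]/[CH:3]=[CH2:8].Fc1cccc([CH:2]=[O:5])c1>>CS[C@@H:4]1[CH:9]=[CH:3][CH2:8][C@H:2](c2cccc(F)c2)[O:5]1`. C4 carries the methylthio group and is one end of the chain C4, C9, C3, C8. C8 is the other end, a methylene end. C2 is the aldehyde carbon and carries the phenyl ring with its fluorine. O5 is the aldehyde oxygen.

I commit to the bonds. C8-C2 is a new bond. C4-O5 is a new bond. So two bonds form. C2-O5 drops to a single bond. C8-C3 drops to a single bond, and so does C9-C4. C3-C9 rises to a double bond. The step drawn here, read from left to right, is a hetero-Diels-Alder reaction of a diene with a heterodienophile. At the transition state the reacting atoms form a ring of six atoms, and the shape is endo.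

The saddle point and the minima on both sides were optimised at B3LYP-D3(BJ)/def2-SVP in gas phase. Every other level is a single point on those geometries. How far does the barrier differ from level to level? Which way does each shift go? Energies are given in electronic energy at B3LYP-D3(BJ)/def2-SVP in the gas phase and a barrier is counted from the separated molecules, unless something else is named.

I take the shifts one at a time. I begin with the basis set alone. In the calculation, set against B3LYP-D3(BJ)/def2-SVP, B3LYP-D3(BJ)/6-31G(d)//B3LYP-D3(BJ)/def2-SVP moves the barrier, counted from the separated molecules, by 0.2 kcal/mol: the two values count as about the same; both barriers are in electronic energy in the gas phase. Next I stay on that basis set and take the dispersion term away. Here, set against B3LYP-D3(BJ)/def2-SVP, B3LYP/6-31G(d)//B3LYP-D3(BJ)/def2-SVP raises the barrier, counted from the separated molecules, by 10.0 kcal/mol; both barriers are in electronic energy in the gas phase. Now I return to the original basis set and change the functional. For this step, set against B3LYP-D3(BJ)/def2-SVP, PBE0-D3(BJ)/def2-SVP//B3LYP-D3(BJ)/def2-SVP lowers the barrier, counted from the separated molecules, by 2.6 kcal/mol; both barriers are in electronic energy in the gas phase. My last choice differs in functional and basis set at once. The calculation has it this way: set against B3LYP-D3(BJ)/def2-SVP, M06-2X/def2-TZVP//B3LYP-D3(BJ)/def2-SVP raises the barrier, counted from the separated molecules, by 5.2 kcal/mol; both barriers are in electronic energy in the gas phase.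

Now I write down the barriers themselves, in that order. My starting figure is a 15.1 kcal/mol barrier at B3LYP-D3(BJ)/def2-SVP in the gas phase, in electronic energy, above the separated molecules. Next comes a 14.9 kcal/mol barrier at B3LYP-D3(BJ)/6-31G(d)//B3LYP-D3(BJ)/def2-SVP in the gas phase, in electronic energy, above the separated molecules. Then I note a 25.1 kcal/mol barrier at B3LYP/6-31G(d)//B3LYP-D3(BJ)/def2-SVP in the gas phase, in electronic energy, above the separated molecules. The fourth entry is a 12.5 kcal/mol barrier at PBE0-D3(BJ)/def2-SVP//B3LYP-D3(BJ)/def2-SVP in the gas phase, in electronic energy, above the separated molecules. I close the row with a 20.3 kcal/mol barrier at M06-2X/def2-TZVP//B3LYP-D3(BJ)/def2-SVP in the gas phase, in electronic energy, above the separated molecules.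

What about the product side? I keep the order of levels. The calculation gives a -22.2 kcal/mol reaction energy at B3LYP-D3(BJ)/def2-SVP in the gas phase, in electronic energy, between the separate, relaxed molecules of the two sides. Beside it I place a -22.4 kcal/mol reaction energy at B3LYP-D3(BJ)/6-31G(d)//B3LYP-D3(BJ)/def2-SVP in the gas phase, in electronic energy, between the separate, relaxed molecules of the two sides. Then comes a -13.6 kcal/mol reaction energy at B3LYP/6-31G(d)//B3LYP-D3(BJ)/def2-SVP in the gas phase, in electronic energy, between the separate, relaxed molecules of the two sides. I add a -30.8 kcal/mol reaction energy at PBE0-D3(BJ)/def2-SVP//B3LYP-D3(BJ)/def2-SVP in the gas phase, in electronic energy, between the separate, relaxed molecules of the two sides. The final entry is a -24.2 kcal/mol reaction energy at M06-2X/def2-TZVP//B3LYP-D3(BJ)/def2-SVP in the gas phase, in electronic energy, between the separate, relaxed molecules of the two sides.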